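`CO/[CH:5]=[CH:4]/[CH:3]=[CH:6]/C.N#C[CH:2]=[CH2:8]>>CO[C@@H:5]1[CH:4]=[CH:3][C@H:6](C)[CH2:8][C@H:2]1C#N`

`C/[CH:6]=[CH:3]/[CH:4]=[CH:5]/CO.N#C[CH:2]=[CH2:8]>>C[C@H:6]1[CH:3]=[CH:4][C@@H:5](CO)[C@H:2](C#N)[CH2:8]1`

The pair shown is made of two reactions of a single class: each time, from left to right as drawn, a Diels-Alder reaction.

A single group changes between the two drawings: the methoxy member has a methoxy group on C5, and the hydroxymethyl member has a hydroxymethyl group on that same carbon. In the methoxy member, oxygen is the atom joined to C5; in the hydroxymethyl member, a methylene carbon is joined to C5 and carries the hydroxyl oxygen. On the left-hand side of each reaction stand two separate molecules: an open-chain diene running from C5 to C6, with a methyl group on C6, and acrylonitrile, with the cyano group on C2 and C8 as its methylene end. On the right-hand side stands one molecule, a six-membered carbon ring with one double bond. The bond changes are the same in both reactions. C6-C8 forms and C5-C2 forms, and these two new bonds close the ring. C4-C5 drops to a single bond, C6-C3 drops to a single bond and C8-C2 drops to a single bond, while C3-C4 rises to a double bond. The changed group sits on C5 on both sides, directly on an atom whose bonds change.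

Only the level changes; the reaction energies stay electronic and in the gas phase; which member has the lower, that is the more negative, reaction energy is said only for differences above 1.0 kcal/mol; at neither level is a structure relaxed again: reactants and products stand as optimised at B3LYP-D3(BJ)/def2-SVP; a reaction energy is, for both members, the difference between the separate, relaxed molecules of the two sides, left-hand side subtracted from right-hand side.

At M06-2X/def2-TZVP the reaction energy of the methoxy member is -39.5 kcal/mol and that of the hydroxymethyl member -44.4 kcal/mol: a difference of 4.9 kcal/mol, and the hydroxymethyl member lies lower.

The methoxy member has a reaction energy of -42.4 kcal/mol at ωB97M-V/def2-TZVP, the hydroxymethyl member one of -46.7 kcal/mol; the hydroxymethyl member's reaction energy is the lower of the two, by 4.3 kcal/mol.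

The difference, the hydroxymethyl member's reaction energy less the methoxy member's, is itself a reaction energy: that of a formal exchange, the hydroxymethyl member's reaction run forwards and the methoxy member's run backwards.

From M06-2X/def2-TZVP to ωB97M-V/def2-TZVP, -2.9 kcal/mol is the shift of the methoxy member's reaction energy and -2.3 kcal/mol that of the hydroxymethyl member's; that takes the difference from -4.9 kcal/mol to -4.3 kcal/mol: a change of 0.6 kcal/mol.

The count for this class covers 4,009 pairs built from 4,235 reactions: one reaction energy shifts by 2.5 kcal/mol and a pair's difference by 0.2 kcal/mol (median sizes); in eight pairs out of ten the difference changes by 0.4 kcal/mol at most; ranking is possible at M06-2X/def2-TZVP for 2,402 pairs: at ωB97M-V/def2-TZVP the ranking comes out the same in 2,297, opposite in none, too close to call in 105; this pair is one of the pairs counted for the class.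

On a further pair from this class, carry the difference at M06-2X/def2-TZVP over unchanged; eight times out of ten the difference at ωB97M-V/def2-TZVP lies within 0.4 kcal/mol of that; of the 2,402 ranked pairs the ranking survives in 2,297; one reaction energy alone shifts by 2.5 kcal/mol in the median, at least double the 0.2 kcal/mol of a difference; what is measured is the change of level, not the error of either level.

This pair: a change of 0.6 kcal/mol in the difference, outside the 0.4 kcal/mol that covers eight pairs in ten; at M06-2X/def2-TZVP as at ωB97M-V/def2-TZVP, the lower reaction energy belongs to the hydroxymethyl member.

How often such an estimate holds was counted on some computed cases of the class; for further cases it may hold less often.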